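`[H]/N=C\C[NH:2]C.[N:8]#[N:4]`

Let us start with what is drawn on the board. In both cases a secondary amine meets dinitrogen, `N#N`. N2 carries a methyl group, the hydrogen H2 and one further group, and that further group is the only thing we change. In the 2-iminoethyl (cis) member, `[H]/N=C\C[NH:2]C`, a methylene carbon on N2 is followed by an imine carbon. In the 3-methylbut-3-en-2-yl member, `C=C(C)C(C)[NH:2]C`, the carbon on N2 is branched, with a methyl group and an alkene carbon attached. The changed group therefore sits directly on an atom that takes part in the bond changes.

The whole event for one of them reads `[H]/N=C\C[NH:2]C.[N:8]#[N:4]>>[H]/N=C\C[N:2](C)/[N:8]=[N:4]\[H]`. N2-N8 forms, N4-H2 forms, and N2-H2 breaks. The reacting atoms N2, N8, N4 and H2 close a ring of four atoms at the transition state.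

What would one say with only these drawings? The forecaster reasoned that the lone pair on N2 has to push into the triple bond while H2 moves across. It reasoned that whatever adds electron density to N2 should help the step. The forecaster thought the imine arm would pull density from N2 through the methylene carbon. It also thought the cis imine end might hold on to the amine in the starting complex, which would add to the climb. The branched allylic group was thought to release electrons toward N2, and its extra size was expected to count for little against a small linear partner. The forecaster expected the 3-methylbut-3-en-2-yl member to have the lower barrier by a clear margin.

Before any energy goes on the board, our convention: energies are given in electronic energy at ωB97M-V/def2-TZVP//B3LYP-D3(BJ)/def2-SVP in the gas phase, unless something else is named, and a barrier is counted from the complex of the two partners. On which member: the blind forecast that the 3-methylbut-3-en-2-yl member would have the lower barrier holds: the barrier in electronic energy above the complex of the two partners at ωB97M-V/def2-TZVP//B3LYP-D3(BJ)/def2-SVP in the gas phase for the 3-methylbut-3-en-2-yl member, 98.6 kcal/mol, is lower than that for the 2-iminoethyl (cis) member, 99.7 kcal/mol. The blind forecast of 2.0 kcal/mol for the gap by which the 3-methylbut-3-en-2-yl member would lie below the other, both barriers taken in electronic energy above the complex of the two partners at ωB97M-V/def2-TZVP//B3LYP-D3(BJ)/def2-SVP in the gas phase, came out 0.9 kcal/mol too large, which counts as a hit. Stated as a difference between the two, the barrier in electronic energy above the complex of the two partners at ωB97M-V/def2-TZVP//B3LYP-D3(BJ)/def2-SVP in the gas phase of the 3-methylbut-3-en-2-yl member lies 1.1 kcal/mol below that of the 2-iminoethyl (cis) member.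

Now we go round the four-membered ring, and for that bond orders are Wiberg bond orders in the IAO basis, at B3LYP-D3(BJ)/def2-SVP. The group stands on N2. We ask about the hydrogen that leaves it. For the imine case, N2-H2 and N4-H2 are about equally far along at the transition state of the 2-iminoethyl (cis) member, and at the transition state of the 2-iminoethyl (cis) member, N4-H2 is further along than N2-N8. For the allylic case, N2-H2 and N4-H2 are about equally far along at the transition state of the 3-methylbut-3-en-2-yl member. Setting the two saddle points side by side, the two members are about the same in the N4-H2 distance, the N2-N8 distance, the N2-H2 distance, the mean share of their change in bond order that the three forming and breaking bonds have made and the synchronicity, all at the transition state. As for the position along the path, the transition state is late in both members. That leaves where the step ends: the reaction energy in electronic energy between the minima at the two ends of the path at ωB97M-V/def2-TZVP//B3LYP-D3(BJ)/def2-SVP in the gas phase for the 2-iminoethyl (cis) member, 61.2 kcal/mol, is higher than that for the 3-methylbut-3-en-2-yl member, 59.8 kcal/mol.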